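`CCC[c:1]1[n:3][n:4][n:6](-c2ccccc2)[n:7]1`

How do I read this step, and what margin do I keep on a further step of its class?

Start with the groups at the reacting atoms: a propyl group sits on the ring carbon C1, and a phenyl group sits on the ring nitrogen N6. The reaction as drawn is `CCC[c:1]1[n:3][n:4][n:6](-c2ccccc2)[n:7]1>>CCC[C:1]#[N+:7][N-:6]c1ccccc1.[N:3]#[N:4]`. As drawn, from left to right, this step is a loss of dinitrogen from a 2-substituted tetrazole to a nitrile imine.

On the left stands a single molecule, a five-membered ring of one carbon and four nitrogens. The ring atoms, read round from the carbon, are C1, N3, N4, N6 and N7. C1 has N3 and N7 as ring neighbours, while N6 has N4 and N7. N3, N4 and N7 bear no group of their own.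

On the right stand two molecules. One is dinitrogen, with N3 and N4 joined by a triple bond as drawn. The other is an open chain of C1, N7 and N6, with a triple bond drawn between C1 and N7. Two bonds of the ring are gone on the product side, C1-N3 and N6-N4. Between atoms that were apart in the ring, the product side has no new bond. In the open chain, N7 bears a formal positive charge and N6 bears a formal negative charge.

Only the level of the energy changes: the geometries are those of B3LYP-D3(BJ)/def2-SVP; reaction energies are differences between the separate, relaxed molecules of the two sides; all energies are electronic energies in the gas phase. The reaction energy of this step is 17.5 kcal/mol at B3LYP/def2-SVP, 21.1 kcal/mol at B3LYP-D3(BJ)/def2-SVP: the reaction energy shifts by +3.6 kcal/mol. In this class, with 274 steps counted, the median shift is +3.6 kcal/mol, with eight of ten between +2.9 kcal/mol and +4.3 kcal/mol; this step, one of those counted, lies inside that span. On a further step of the class, the estimate of the reaction energy at B3LYP-D3(BJ)/def2-SVP is the value at B3LYP/def2-SVP plus 3.6 kcal/mol, give or take 0.7 kcal/mol, as far as that span reaches from the median; the margin is on the shift between the two levels alone, not on how accurate either level is. Worked on this step, 17.5 kcal/mol plus 3.6 kcal/mol makes 21.1 kcal/mol: the value at B3LYP-D3(BJ)/def2-SVP, to the tenth.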